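Start from the drawing: `O=[C:4]1[CH2:3][CH2:6][N:5]1c1ccc(C(F)(F)F)cc1>>O=[C:4]=[N:5]c1ccc(C(F)(F)F)cc1.[CH2:3]=[CH2:6]`. C4 carries the carbonyl oxygen, N5 carries the aryl ring with its trifluoromethyl group, and C3 and C6 are bare methylene groups. The ring of the reactant has four atoms. The drawing demands that C3-C4 breaks, that C6-N5 breaks, that C3-C6 rises to a double bond and that N5-C4 rises to a double bond. As drawn, from left to right, this step is a [2+2] cycloreversion of a beta-lactam to an alkene and an isocyanate.

How high is the saddle point between these two ends? And is there one answer to that, or several, depending on what is being counted? A height means nothing until its terms are fixed. Barriers are counted from the reactant at its lowest located minimum; unless something else is named they are given in electronic energy, in the gas phase, at ωB97M-V/def2-TZVP//B3LYP-D3(BJ)/def2-SVP. On those terms the calculation finds a barrier of 60.5 kcal/mol in electronic energy above the reactant at its lowest located minimum at ωB97M-V/def2-TZVP//B3LYP-D3(BJ)/def2-SVP in the gas phase.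

Does that number stay put once the nuclei are allowed to vibrate? The next figure is a barrier of 57.0 kcal/mol in electronic energy with zero-point energy above the reactant at its lowest located minimum at ωB97M-V/def2-TZVP//B3LYP-D3(BJ)/def2-SVP in the gas phase. And once thermal motion is admitted? Next comes a barrier of 57.6 kcal/mol in enthalpy above the reactant at its lowest located minimum at ωB97M-V/def2-TZVP//B3LYP-D3(BJ)/def2-SVP in the gas phase. The free energy of activation is the free energy of the transition state minus that of the reactant. For this step the calculation arrives at a barrier of 57.5 kcal/mol in free energy (harmonic, 1 atm) above the reactant at its lowest located minimum at ωB97M-V/def2-TZVP//B3LYP-D3(BJ)/def2-SVP in the gas phase.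

Two choices remain inside that quantity: how the low modes are handled, and which standard state applies. A different treatment of those modes yields a barrier of 57.2 kcal/mol in free energy (low modes after Grimme, 1 atm) above the reactant at its lowest located minimum at ωB97M-V/def2-TZVP//B3LYP-D3(BJ)/def2-SVP in the gas phase. The standard state comes last. The pair of figures there is a barrier of 57.5 kcal/mol in free energy (harmonic, 1 M) above the reactant at its lowest located minimum at ωB97M-V/def2-TZVP//B3LYP-D3(BJ)/def2-SVP in the gas phase and a barrier of 57.2 kcal/mol in free energy (low modes after Grimme, 1 M) above the reactant at its lowest located minimum at ωB97M-V/def2-TZVP//B3LYP-D3(BJ)/def2-SVP in the gas phase.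

A sceptic still has to ask what happens when the geometries stay as they are and only the method that evaluates them changes. The barrier in electronic energy above the reactant at its lowest located minimum in the gas phase, always with the saddle point and the minima on both sides as optimised at B3LYP-D3(BJ)/def2-SVP, comes to 58.2 kcal/mol at B3LYP-D3(BJ)/def2-SVP, 56.1 kcal/mol at B3LYP-D3(BJ)/6-31G(d), 63.1 kcal/mol at M06-2X/6-31G(d) and 60.5 kcal/mol at ωB97M-V/def2-TZVP. Each of the other levels can also be read against the one that made the geometries. Going from B3LYP-D3(BJ)/def2-SVP to B3LYP-D3(BJ)/6-31G(d)//B3LYP-D3(BJ)/def2-SVP, in electronic energy in the gas phase, lowers the barrier, counted from the reactant at its lowest located minimum, by 2.1 kcal/mol. Going from B3LYP-D3(BJ)/def2-SVP to M06-2X/6-31G(d)//B3LYP-D3(BJ)/def2-SVP, in electronic energy in the gas phase, raises the barrier, counted from the reactant at its lowest located minimum, by 4.9 kcal/mol.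

Does a continuum around the molecule move the saddle point? Two solvents, each with two models, answer that. Going from the gas phase to a conductor-like polarizable continuum model of acetonitrile at B3LYP-D3(BJ)/def2-SVP, in electronic energy, moves the barrier, counted from the reactant at its lowest located minimum, by 0.3 kcal/mol, which counts as about the same, and going from the gas phase to the SMD (solvation model based on density) continuum model of acetonitrile at B3LYP-D3(BJ)/def2-SVP, in electronic energy, moves the barrier, counted from the reactant at its lowest located minimum, by 0.7 kcal/mol, which counts as about the same. Now the other solvent. Going from the gas phase to a conductor-like polarizable continuum model of toluene at B3LYP-D3(BJ)/def2-SVP, in electronic energy, moves the barrier, counted from the reactant at its lowest located minimum, by 0.1 kcal/mol, which counts as about the same, and going from the gas phase to the SMD (solvation model based on density) continuum model of toluene at B3LYP-D3(BJ)/def2-SVP, in electronic energy, moves the barrier, counted from the reactant at its lowest located minimum, by 0.9 kcal/mol, which counts as about the same.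

Where, then, does the step lead? It ends with an 18.2 kcal/mol reaction energy in electronic energy between the minima at the two ends of the path at ωB97M-V/def2-TZVP//B3LYP-D3(BJ)/def2-SVP in the gas phase, beside a 17.4 kcal/mol reaction energy in electronic energy between the minima at the two ends of the path at B3LYP-D3(BJ)/def2-SVP in the gas phase.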